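The bonds that have to be made and broken can be read straight off the drawing: `CO[C:3]1=[N:4][C@H:8](C2CC2)[CH2:1]1>>CO[C:3](/[N:4]=[CH:8]/C1CC1)=[CH2:1]`. C1-C8 breaks. No pair of atoms gets a new bond. The other three changes happen along the ring's remaining bonds: C1-C3 rises to a double bond, N4-C8 rises to a double bond, and C3-N4 drops to a single bond.

Take the starting material as drawn. It is a four-membered ring of C3, N4, C8 and C1, with one double bond in it, between C3 and N4. C3 also carries the methoxy group, so the ring is a cyclic imino ether. C8 carries one hydrogen and the cyclopropyl group, and it is the ring's one stereocentre. C1 is a plain methylene joining C8 back to C3.

Two curved arrows do the bookkeeping. The electron pair of C1-C8 moves in between C1 and C3, and the second pair of C3-N4 moves in between N4 and C8. The ring is then open, and the same four atoms stand in a chain. C1 ends up as a terminal methylene on C3. C3 keeps the methoxy group and its single link to N4. N4 is joined by a double bond to C8, which keeps its hydrogen and the cyclopropyl group. The product is therefore a diene with a nitrogen inside its chain and a methoxy group on the carbon next to that nitrogen. C8 is a double-bonded carbon there, and its stereocentre is gone. The cyclopropyl ring and the methoxy group come through both drawings untouched.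

The one bond lost is a ring bond, and a synthetic chemist holding this ring wants to know what it takes to open it. How high is the pass for pulling C1 and C8 apart?

No structure was relaxed in a solvent: each number there rests on single points at the gas-phase geometries and is set against the gas phase; energies are electronic, at B3LYP-D3(BJ)/def2-SVP, the barrier counted from the minimum at the reactant end of the path; 0.5 kcal/mol or less counts as about the same. The calculation finds for this ring opening a barrier of 31.7 kcal/mol in the gas phase. In acetonitrile the conductor-like model raises the barrier by 0.4 kcal/mol and SMD raises it by 1.1 kcal/mol: the first counts as about the same as in the gas phase. In toluene the conductor-like model raises the barrier by 0.2 kcal/mol and SMD raises it by 0.7 kcal/mol: the first counts as about the same as in the gas phase. Between the two solvents in the conductor-like model the barrier differs by 0.2 kcal/mol, which counts as about the same.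

The charges are IAO charges. The labelled atoms are the ring atoms C1, C3, N4 and C8 of the reactant as drawn, and at them C1-C8 breaks, C1-C3 and N4-C8 rise to double bonds, and C3-N4 drops to a single bond. At the transition state the labelled atoms bear 0.16 e more charge, signs aside, than at the reactant end of the path. Of every 100 steps computed alike whose labelled atoms bear over 0.10 e more charge, signs aside, at the transition state, acetonitrile in the conductor-like model lowers the barrier in 64, leaves it about the same in 21 and raises it in 15: this step is one of the 21 with about the same barrier; in SMD acetonitrile raises this step's barrier.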